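Look first at what sits on the reacting atoms. In `C/[N+:1]([O-:4])=[CH:9]/c1ccc(F)cc1` the carbon C9 carries the fluorophenyl ring and a hydrogen, N1 carries a methyl group and the formal positive charge, and O4 carries the formal negative charge. In `C[C:2]1=[CH:8]C1` the ring carbon C2 bears a methyl group, while C8 bears only a hydrogen. Which bonds must change? C9-C8 forms and O4-C2 forms, and you arrive at `C[N:1]1[O:4][C@:2]2(C)C[C@@H:8]2[C@@H:9]1c1ccc(F)cc1`. The drawn product keeps its three-membered ring, now joined to a new five-membered ring.

What would you say about the energies without a computer? The forecaster reasoned that the three-membered ring is eased when its two alkene carbons become saturated. It reasoned that this release should make the addition more energy-releasing than with an ordinary alkene. The barrier was expected to come down along with it. For the reaction energy, the forecaster thought that the usual gain from trading two pi bonds for two sigma bonds would be joined by that ring release.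

Now you need a convention: barriers are counted from the separated molecules; unless something else is named they are given in electronic energy, in the gas phase, at ωB97M-V/def2-TZVP//B3LYP-D3(BJ)/def2-SVP. For this saddle point the calculation gives a 9.8 kcal/mol barrier in electronic energy above the separated molecules at ωB97M-V/def2-TZVP//B3LYP-D3(BJ)/def2-SVP in the gas phase. On that height, the blind forecast of 10.0 kcal/mol for the barrier in electronic energy above the separated molecules at ωB97M-V/def2-TZVP//B3LYP-D3(BJ)/def2-SVP in the gas phase was 0.2 kcal/mol too high, which counts as a hit. The two sides are linked by a reaction energy in electronic energy between the separate, relaxed molecules of the two sides at ωB97M-V/def2-TZVP//B3LYP-D3(BJ)/def2-SVP in the gas phase that comes to -54.9 kcal/mol. The blind forecast of -50.0 kcal/mol for the reaction energy in electronic energy between the separate, relaxed molecules of the two sides at ωB97M-V/def2-TZVP//B3LYP-D3(BJ)/def2-SVP in the gas phase was 4.9 kcal/mol too high.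

What happens to the same saddle point when you change the kind of energy? As a start, going from electronic energy to electronic energy with zero-point energy at B3LYP-D3(BJ)/def2-SVP in the gas phase raises the barrier, counted from the separated molecules, by 1.1 kcal/mol. One kind further, going from electronic energy to enthalpy at B3LYP-D3(BJ)/def2-SVP in the gas phase moves the barrier, counted from the separated molecules, by 0.4 kcal/mol, which counts as about the same. With free energy you read a 24.1 kcal/mol barrier in free energy (harmonic, 1 atm) above the separated molecules at ωB97M-V/def2-TZVP//B3LYP-D3(BJ)/def2-SVP in the gas phase. What is the treatment of low modes after Grimme? Each vibration's entropy is placed between that of a harmonic oscillator and that of a free rotor, closer to the rotor the softer the vibration, while zero-point energy and enthalpy stay harmonic. Treated that way, the saddle point has a 24.5 kcal/mol barrier in free energy (low modes after Grimme, 1 atm) above the separated molecules at ωB97M-V/def2-TZVP//B3LYP-D3(BJ)/def2-SVP in the gas phase. Change the standard state as well and you find a 22.6 kcal/mol barrier in free energy (low modes after Grimme, 1 M) above the separated molecules at ωB97M-V/def2-TZVP//B3LYP-D3(BJ)/def2-SVP in the gas phase.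

And from where do you count? The two partners form a complex, and from that zero you get a 15.2 kcal/mol barrier in electronic energy above the complex of the two partners at ωB97M-V/def2-TZVP//B3LYP-D3(BJ)/def2-SVP in the gas phase. At the level of the geometry, counted from the complex of the two partners the barrier in electronic energy at B3LYP-D3(BJ)/def2-SVP in the gas phase is 7.2 kcal/mol higher than counted from the separated molecules. Keep basis-set superposition in mind: with a double-zeta basis, partners that sit close use each other's basis functions, so the complex and the saddle point both come out a few kcal/mol too low relative to the separated molecules.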